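`Br[c:1]1[cH:5][cH:6]o[cH:2]1.Fc1ccc([CH:9]=[O:4])cc1`

We have two bonds to make, C2-C9 and C6-O4, so let us put them on the board: `Br[c:1]1[cH:5][cH:6]o[cH:2]1.Fc1ccc([CH:9]=[O:4])cc1>>Fc1ccc([C@H:9]2[C@H:2]3O[C@H:6]([CH:5]=[C:1]3Br)[O:4]2)cc1`. Nothing has to break outright, but the bonds around the new ones get rewritten. C9-O4 drops to a single bond. C2-C1 and C5-C6 each drop to a single bond, and C1-C5 rises to a double bond. The ring oxygen stays bonded to C2 and C6, so the product is bridged, with C2, C1, C5, C6, O4 and C9 making up the new six-membered ring. C1 keeps its bromine, and C9 keeps its fluorophenyl group. In the calculation the transition state is exo, and the reacting atoms form a ring of six atoms there.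

The step drawn here, read from left to right, is a hetero-Diels-Alder reaction of a diene with a heterodienophile.

How high is the saddle point between these two ends? And when one of us quotes "the barrier" of that single saddle point, which number is meant? We need a convention before we can answer. To start, unless the sentence names something else, read every energy as electronic energy at ωB97M-V/def2-TZVP on geometries from B3LYP-D3(BJ)/def2-SVP in the gas phase and every barrier as measured from the separated molecules. For the step as drawn, the calculation gives a barrier of 25.0 kcal/mol in electronic energy above the separated molecules at ωB97M-V/def2-TZVP//B3LYP-D3(BJ)/def2-SVP in the gas phase.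

Now let us walk away from the bare electronic energy, one kind of energy at a time. What does the zero-point term do? With it we write a barrier of 26.3 kcal/mol in electronic energy with zero-point energy above the separated molecules at ωB97M-V/def2-TZVP//B3LYP-D3(BJ)/def2-SVP in the gas phase. Enthalpy is the next kind, and there we have a barrier of 25.7 kcal/mol in enthalpy above the separated molecules at ωB97M-V/def2-TZVP//B3LYP-D3(BJ)/def2-SVP in the gas phase. Going from electronic energy to enthalpy at B3LYP-D3(BJ)/def2-SVP in the gas phase moves the barrier, counted from the separated molecules, by 0.7 kcal/mol: the two values count as about the same.

What happens when we turn to free energy? The harmonic treatment brings us to a barrier of 39.5 kcal/mol in free energy (harmonic, 1 atm) above the separated molecules at ωB97M-V/def2-TZVP//B3LYP-D3(BJ)/def2-SVP in the gas phase. Going from electronic energy to free energy (harmonic, 1 atm) at B3LYP-D3(BJ)/def2-SVP in the gas phase raises the barrier, counted from the separated molecules, by 14.5 kcal/mol. With the low modes treated after Grimme, we write a barrier of 40.5 kcal/mol in free energy (low modes after Grimme, 1 atm) above the separated molecules at ωB97M-V/def2-TZVP//B3LYP-D3(BJ)/def2-SVP in the gas phase.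

One choice remains on the board. The standard state of a free energy for dissolved molecules is the reference concentration at which each species is counted, a molar scale in place of a pressure. The harmonic treatment on that scale stands at a barrier of 37.6 kcal/mol in free energy (harmonic, 1 M) above the separated molecules at ωB97M-V/def2-TZVP//B3LYP-D3(BJ)/def2-SVP in the gas phase. The low-mode treatment on the same scale stands at a barrier of 38.6 kcal/mol in free energy (low modes after Grimme, 1 M) above the separated molecules at ωB97M-V/def2-TZVP//B3LYP-D3(BJ)/def2-SVP in the gas phase.

Where does the step lead?

The step shows a 14.8 kcal/mol reaction energy in electronic energy between the minima at the two ends of the path at B3LYP-D3(BJ)/def2-SVP in the gas phase.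

The path shows a 7.9 kcal/mol reaction energy in electronic energy between the minima at the two ends of the path at ωB97M-V/def2-TZVP//B3LYP-D3(BJ)/def2-SVP in the gas phase.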